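`COC[C:9]1=[CH:2][CH:3]=[CH:4][C@@H:6]1[B:1](OC)OC>>COC[C:9]1([B:1](OC)OC)[CH:2]=[CH:3][CH:4]=[CH:6]1`

`CO[B:1](OC)[C@H:6]1[CH:4]=[CH:3][CH:2]=[C:9]1c1ccncc1>>CO[B:1](OC)[C:9]1(c2ccncc2)[CH:6]=[CH:4][CH:3]=[CH:2]1`

The two reactions shown share their class: either one, taken from left to right as drawn, is a [1,5]-sigmatropic shift of a boryl group around a cyclopentadiene ring.

Both reactions share one frame: a five-membered carbon ring of C9, C2, C3, C4 and C6, and a boron atom, B1, that carries two methoxy groups. In the methoxymethyl member and in the 4-pyridyl member alike, the left-hand side is a cyclopentadiene with B1 on C6, a ring carbon that also bears a hydrogen. The right-hand side is a cyclopentadiene as well, an isomer of the molecule on the left, and here B1 stands on C9, a ring carbon with no hydrogen on it and no ring double bond.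

The bond changes read the same in both members. The new bond is B1-C9, and B1-C6 is lost. Inside the ring, C6-C4 and C2-C3 each rise to a double bond, and C9-C2 and C3-C4 each drop to a single bond.

One group is changed from member to member: methoxymethyl in the one, 4-pyridyl in the other. On the left-hand side it stands on C9, an atom whose bonds change, and C9 is the ring neighbour of C6, the carbon that holds B1. On the right-hand side it is still on C9, now sharing that carbon with B1.

Both reaction energies are defined alike: the difference between the reactant and the product, each at its lowest located minimum, with the left-hand side subtracted; lower means more negative or less positive, and a lower member is named only where the two differ by more than 1.0 kcal/mol; structures are not part of the comparison: reactants and products are those optimised at B3LYP-D3(BJ)/def2-SVP for both levels; neither the kind of energy nor the medium changes: each number is an electronic reaction energy in the gas phase.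

At B3LYP-D3(BJ)/def2-SVP the methoxymethyl member shows a reaction energy of 6.1 kcal/mol, the 4-pyridyl member one of 11.2 kcal/mol: the methoxymethyl member is lower in reaction energy by 5.1 kcal/mol.

The reaction energies at ωB97M-V/def2-TZVP are 4.9 kcal/mol (the methoxymethyl member) and 8.4 kcal/mol (the 4-pyridyl member); the difference comes to 3.5 kcal/mol, and the lower value belongs to the methoxymethyl member.

The difference, the 4-pyridyl member's reaction energy less the methoxymethyl member's, is what a formal exchange would cost or give: the 4-pyridyl member's reaction forwards together with the methoxymethyl member's backwards.

The methoxymethyl member's reaction energy shifts by -1.2 kcal/mol between B3LYP-D3(BJ)/def2-SVP and ωB97M-V/def2-TZVP; the 4-pyridyl member's shifts by -2.8 kcal/mol; the difference between the two changes by 1.6 kcal/mol, from +5.1 kcal/mol to +3.5 kcal/mol.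

The count for this class covers 71 pairs built from 53 reactions: a reaction energy shifts by 0.9 kcal/mol in the median, a difference by 0.6 kcal/mol (sizes only); eight in ten differences change by 1.0 kcal/mol at most; 49 pairs can be ranked at B3LYP-D3(BJ)/def2-SVP, and at ωB97M-V/def2-TZVP the ranking is unchanged in 31, reversed in none and lost, as too close, in 18; this pair is part of that count.

Looking ahead to the next pair of this class, no correction is applied: the difference at B3LYP-D3(BJ)/def2-SVP is taken over at ωB97M-V/def2-TZVP, and eight times out of ten that misses by 1.0 kcal/mol or less; the lower member stays the lower in 31 of 49 pairs that can be ranked; the 0.6 kcal/mol of a difference compares with 0.9 kcal/mol for a reaction energy on its own: larger, though not double; the counts compare one setting with the other and give no verdict on either level.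

Carried over unchanged, this pair's difference would be off by 1.6 kcal/mol, outside the 1.0 kcal/mol allowed; the ranking is the same both times: the methoxymethyl member lies lower at B3LYP-D3(BJ)/def2-SVP and at ωB97M-V/def2-TZVP.

How often such an estimate holds was counted on some computed cases of the class; for further cases it may hold less often.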